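Which bonds change, and between which atoms, in the step `C[O:4][C:1][CH2:9]c1cccc(C(F)(F)F)c1>>C[O:4]/[CH:1]=[CH:9]\c1cccc(C(F)(F)F)c1`?

A methoxy group sits on C1, bound through O4, and an aryl ring sits on the neighbouring carbon C9. This ring is a six-membered benzene ring with a trifluoromethyl group meta to its point of attachment. The step drawn here, read from left to right, is a 1,2-shift of hydrogen in a singlet carbene.

The reactant, `C[O:4][C:1][CH2:9]c1cccc(C(F)(F)F)c1`, is that carbene, and C1 is its carbene carbon: it has bonds to O4 and to C9 and to no further atom. C9 is a saturated carbon with four neighbours: C1, the aryl ring, H9 and one unnamed hydrogen. Neither structure carries a formal charge, and reactant and product are isomers, with the same atoms on both sides.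

Between the two structures one bond breaks and one bond forms. H9-C9 breaks and H9-C1 forms, and the two carbons that H9 links in this way are directly bonded to each other. In the same step C9-C1, a single bond in the reactant, rises to a double bond. O4-C1 is drawn as a single bond on both sides. The methyl group on O4, the unnamed hydrogen on C9 and the aryl ring with its trifluoromethyl group are drawn unchanged.

The product, `C[O:4]/[CH:1]=[CH:9]\c1cccc(C(F)(F)F)c1`, is an alkene. New in it are the hydrogen on C1 and the double bond between C1 and C9, drawn as the Z isomer, with O4 and the aryl ring on the same side. C1 now bears O4 and the former H9, and C9 bears the aryl ring and one hydrogen.

Counted from the reactant at its lowest located minimum; in this class one molecule passes through the saddle point; all at B3LYP-D3(BJ)/def2-SVP in the gas phase, the geometries and harmonic frequencies too. Added here is the change in zero-point energy, the energy that a molecule's vibrations keep even at absolute zero. In electronic energy 23.2 kcal/mol, with zero-point energy 20.7 kcal/mol: this reaction's correction comes to -2.5 kcal/mol. 117 reactions counted for the class: a median correction of -2.0 kcal/mol, four in five between -2.6 kcal/mol and -1.6 kcal/mol. What to try on a further reaction of the class: take off 2.0 kcal/mol, allow a margin of 0.6 kcal/mol; at least four cases in five stayed inside that. For this reaction the median correction gives 21.2 kcal/mol, the computed barrier 20.7 kcal/mol: a gap of 0.5 kcal/mol, inside the margin.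

How often such an estimate holds was counted on some computed cases of the class; for further cases it may hold less often.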